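The groups around the reacting atoms in this case can be read straight from the drawn structures: `Fc1c(F)c(F)c([N:4]=[N+:6]=[N-:2])c(F)c1F.C[C:5](C)=[CH2:8]>>C[C:5]1(C)[N:4](c2c(F)c(F)c(F)c(F)c2F)[N:6]=[N:2][CH2:8]1`. On the azide, N4 carries a pentafluorophenyl ring: the ring carbon bonded to N4 has a fluorine-bearing carbon on each side, and all five remaining ring positions hold fluorine. N4 is joined to N6, the central nitrogen, which bears the formal positive charge. N6 is joined to N2, the terminal nitrogen, which bears the formal negative charge and carries no substituent. On the alkene, C5 carries two methyl groups and no hydrogen, and C8 is a methylene end with two hydrogens. The azide thus offers a substituted nitrogen and a bare one, and the alkene offers a substituted carbon and an unsubstituted one.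

Which end meets which is given by the product as drawn. There N4 is bonded to C5 and N2 is bonded to C8, so the nitrogen with the aryl ring meets the carbon with the methyl groups, and the terminal nitrogen meets the methylene end. N4-C5 and N2-C8 are the new bonds, and both form in the same step. The product is a five-membered ring made of C5, N4, N6, N2 and C8. In that ring N4 holds three single bonds, to the aryl carbon, to N6 and to C5, and C5 holds four, to N4, to C8 and to its two methyl groups. N6 and N2 are joined by a double bond, and neither the positive nor the negative formal charge of the azide remains in the drawing.

At the saddle point the reacting atoms form a ring of five atoms. How high does the calculation place that saddle point?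

No structure was relaxed in a solvent: each number there rests on single points at the gas-phase geometries and is set against the gas phase; energies are electronic, at B3LYP-D3(BJ)/def2-SVP, the barrier counted from the complex of the two partners; 0.5 kcal/mol or less counts as about the same. For this step the calculation finds a barrier of 19.1 kcal/mol in the gas phase. In acetonitrile the conductor-like model lowers the barrier by 0.2 kcal/mol and SMD lowers it by 1.1 kcal/mol: the first counts as about the same as in the gas phase. In toluene the conductor-like model leaves the barrier unchanged to the tenth of a kcal/mol and SMD lowers it by 1.3 kcal/mol: the first counts as about the same as in the gas phase. In the conductor-like model the barrier comes out about the same in acetonitrile and in toluene: 0.2 kcal/mol apart. The charges are IAO charges. The labelled atoms are the azide nitrogens N4, N6 and N2 and the alkene carbons C5 and C8; at them N4-C5 and N2-C8 form, N4-N6 drops to a single bond and C5-C8 drops to a single bond. The labelled atoms bear 0.19 e less charge, whatever its sign, at the transition state than at the reactant end of the path. Of every 100 steps computed alike whose labelled atoms bear over 0.10 e less charge, signs aside, at the transition state, acetonitrile in the conductor-like model lowers the barrier in 31, leaves it about the same in 37 and raises it in 32: this step is one of the 37 with about the same barrier; in SMD acetonitrile lowers this step's barrier.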